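`C[SiH:2](C)[CH2:5]/[CH:6]=[CH:1]/c1ccc(Cl)cc1`

As drawn, the silicon atom Si2 carries two methyl groups and one hydrogen and sits on the methylene carbon C5, next to the alkene carbon C6; the other alkene carbon, C1, carries one hydrogen and a benzene ring with chlorine para to the point of attachment: `C[SiH:2](C)[CH2:5]/[CH:6]=[CH:1]/c1ccc(Cl)cc1>>C[SiH:2](C)[C@@H:1](c1ccc(Cl)cc1)[CH:6]=[CH2:5]`. As drawn, from left to right, this step is a 1,3-silyl shift of an allylsilane. In the reactant, the open-chain three-carbon unit C5, C6, C1 ends in a saturated carbon on one side and a ring-bearing alkene carbon on the other. Its C6-C1 double bond is drawn trans, with C5 and the ring on opposite sides, and the molecule has no stereocentre. C6 holds one hydrogen and C5 holds two. Four bonds change along this unit. Si2-C5 breaks and Si2-C1 forms, so the silicon atom passes from one end of the three-carbon unit to the other, while C6, the middle atom, stays unbonded to it. C5-C6 rises to a double bond and C6-C1 drops to a single bond. The two methyl groups, the hydrogen on Si2 and the chlorine-bearing ring keep their bonds, every hydrogen stays on the atom that held it, and reactant and product are isomers. Silicon bears four substituents on both sides of the arrow: the fourth is C5 in the reactant and C1 in the product. New in the product are the Si2-C1 bond and a terminal vinyl group, made up of C6 and the methylene end C5. C1 now bears Si2, C6, the ring and one hydrogen, and it is drawn as a stereocentre of one defined configuration. On geometries from B3LYP-D3(BJ)/def2-SVP throughout: electronic energies in the gas phase, with barriers from the reactant at its lowest located minimum. -0.4 kcal/mol: by so much this step's barrier moves from B3LYP-D3(BJ)/def2-SVP, 48.2 kcal/mol, to ωB97M-V/def2-TZVP, 47.8 kcal/mol. Among the 138 steps of its class computed alike the median move is -1.5 kcal/mol; between -2.7 kcal/mol and 0.0 kcal/mol lie eight of ten: this step lies inside that span. A next step of this class computed alike: its barrier at B3LYP-D3(BJ)/def2-SVP plus the class's median, give or take 1.5 kcal/mol, is what to expect at ωB97M-V/def2-TZVP: it held in eight of ten or more of these steps. For this step the sum is 46.7 kcal/mol and the barrier at ωB97M-V/def2-TZVP 47.8 kcal/mol: 1.1 kcal/mol apart, within the allowance; without the median added the miss is 0.4 kcal/mol; this step is one of the 138 steps counted.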